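`Clc1ccc([CH2:6]/[CH:8]=[CH:4]\[CH:9]=[CH:2]/[CH:1]=[CH2:11])cc1>>Clc1ccc(/[CH:6]=[CH:8]/[CH:4]=[CH:9]\[CH:2]=[CH:1]/[CH3:11])cc1`

`CC(C)(C)[CH2:6]/[CH:8]=[CH:4]\[CH:9]=[CH:2]/[CH:1]=[CH2:11]>>CC(C)(C)/[CH:6]=[CH:8]/[CH:4]=[CH:9]\[CH:2]=[CH:1]/[CH3:11]`

Read from left to right, both reactions drawn here are of one class: each is a [1,7]-sigmatropic hydrogen shift.

Same in both: an open chain of seven carbons, read as C6, C8, C4, C9, C2, C1, C11, carrying three carbon-carbon double bonds that alternate with single bonds. C6 is the saturated end, with H6, one further hydrogen and the varied group on it; C11 is the methylene end. For the 4-chlorophenyl member and the tert-butyl member alike, the H6-C11 bond forms and the H6-C6 bond breaks in the same step, so this hydrogen ends up at the opposite end of the chain. C6-C8, C4-C9 and C2-C1 each rise to a double bond. C8-C4, C9-C2 and C1-C11 each drop to a single bond.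

Now the one change. In the 4-chlorophenyl member the group on C6 is a benzene ring, joined through the ring carbon opposite the one bearing chlorine. In the tert-butyl member the group on C6 is a carbon carrying three methyl groups. Either way the group sits directly on C6, the atom whose bond to H6 breaks, with five carbons of the chain between C6 and C11. Each product keeps the seven-carbon chain as a triene: C6 now has one hydrogen and the group, and C11 is a methyl end.

The barriers are given in electronic energy, all of them at B3LYP-D3(BJ)/def2-SVP; one set of geometries, from the gas phase, serves both media; for either member a barrier is the height above the reactant at its lowest located minimum; which barrier is the lower is said only for gaps over 1.0 kcal/mol.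

The 4-chlorophenyl member's barrier stands at 18.2 kcal/mol and the tert-butyl member's at 21.4 kcal/mol in the gas phase: the 4-chlorophenyl member has the lower barrier, by 3.2 kcal/mol.

In a conductor-like polarizable continuum model of toluene the barrier is 18.5 kcal/mol for the 4-chlorophenyl member and 21.6 kcal/mol for the tert-butyl member; between the two lies a gap of 3.1 kcal/mol, the 4-chlorophenyl member being the lower.

With the change of medium the 4-chlorophenyl member's barrier moves by +0.3 kcal/mol and the tert-butyl member's by +0.2 kcal/mol; the gap between the two, counted as the tert-butyl member's barrier less the 4-chlorophenyl member's, changes from +3.2 kcal/mol to +3.1 kcal/mol, by 0.1 kcal/mol.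

For the 164 pairs counted in this class, which 66 reactions make up, by size, the median move is 0.3 kcal/mol for a barrier and 0.1 kcal/mol for a gap, and eight gaps of ten move by 0.3 kcal/mol or less; the order that is called in the gas phase, in 102 pairs, stands in the conductor-like model of toluene in 98, is turned round in none and is too close to call in 4; this pair is among those counted.

As for a further pair of this class, what the gap is in the gas phase serves as the estimate in the conductor-like model of toluene, and eight of ten stay within 0.3 kcal/mol of that; a barrier by itself moves by 0.3 kcal/mol in the median, at least twice as far as a gap (0.1 kcal/mol); what is counted is what the change of medium does to a pair's gap, not the error of the continuum model.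

This pair's gap moves by 0.1 kcal/mol, within the allowance of 0.3 kcal/mol; the 4-chlorophenyl member has the lower barrier in the gas phase and in the conductor-like model of toluene alike: the order holds.

How often such an estimate holds was counted on some computed cases of the class; for further cases it may hold less often.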